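The bonds to be made and broken stand in `COC[C:7]1=[CH:4][CH2:3][S:5](=O)(=O)[CH2:1][CH:2]=[CH:6]1>>COC/[C:7]([CH:4]=[CH2:3])=[CH:6]/[CH:2]=[CH2:1].O=[S:5]=O`: C3-S5 and C1-S5 break, and no bond forms between atoms that were apart. The step drawn here, read from left to right, is a cheletropic loss of sulfur dioxide from a 2,7-dihydrothiepine 1,1-dioxide to a hexa-1,3,5-triene whose middle double bond is cis along the chain.

The ring as drawn has seven members: S5, C1, C2, C6, C7, C4 and C3. S5 carries two oxygen atoms, and C7 carries the methoxymethyl group. Once S5 has left with its oxygen atoms, the six carbon atoms remain as an open chain that runs C1, C2, C6, C7, C4, C3, with the methoxymethyl group still on C7. Along this chain, C3-C4, C7-C6 and C2-C1 each rise to a double bond, while C4-C7 and C6-C2 each drop to a single bond.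

The saddle point and the minima on both sides were optimised at B3LYP-D3(BJ)/def2-SVP in the gas phase, and every other level named below is a single point on those structures. How high does the saddle point stand above the reactant? How far does that number differ from level to level? For the energies that answer these questions, unless something else is named, an energy here is an electronic energy at B3LYP-D3(BJ)/def2-SVP in the gas phase, and a barrier is counted from the reactant at its lowest located minimum.

For the breaking of C3-S5 and C1-S5, the calculation finds a barrier in electronic energy above the reactant at its lowest located minimum at B3LYP-D3(BJ)/def2-SVP in the gas phase that comes to 21.2 kcal/mol. A single point on the optimised structures brings a barrier in electronic energy above the reactant at its lowest located minimum at B3LYP/6-31G(d)//B3LYP-D3(BJ)/def2-SVP in the gas phase that comes to 21.4 kcal/mol. The remaining level returns a barrier in electronic energy above the reactant at its lowest located minimum at B3LYP/def2-SVP//B3LYP-D3(BJ)/def2-SVP in the gas phase that comes to 19.2 kcal/mol.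

The two ends of the step come next: the ring on one side, the triene and sulfur dioxide on the other. Between them lies a 12.7 kcal/mol reaction energy in electronic energy between the separate, relaxed molecules of the two sides at B3LYP-D3(BJ)/def2-SVP in the gas phase. The first single point yields a 6.7 kcal/mol reaction energy in electronic energy between the separate, relaxed molecules of the two sides at B3LYP/6-31G(d)//B3LYP-D3(BJ)/def2-SVP in the gas phase. The second yields a 3.5 kcal/mol reaction energy in electronic energy between the separate, relaxed molecules of the two sides at B3LYP/def2-SVP//B3LYP-D3(BJ)/def2-SVP in the gas phase.

How far does each single point stand from the level of the geometry, as far as the barrier goes? Taking the levels in the same order, set against B3LYP-D3(BJ)/def2-SVP, B3LYP/6-31G(d)//B3LYP-D3(BJ)/def2-SVP moves the barrier, counted from the reactant at its lowest located minimum, by 0.2 kcal/mol, which counts as about the same, both in electronic energy in the gas phase. Set against B3LYP-D3(BJ)/def2-SVP, B3LYP/def2-SVP//B3LYP-D3(BJ)/def2-SVP lowers the barrier, counted from the reactant at its lowest located minimum, by 2.0 kcal/mol, both in electronic energy in the gas phase. Outside that comparison, ωB97M-V/def2-TZVP, which benchmarks usually find more accurate, gives this step a barrier of 38.2 kcal/mol on the same geometries. For steps of this kind ωB97M-V/def2-TZVP puts the reaction energy about 7 kcal/mol higher than B3LYP-D3(BJ)/def2-SVP does, which would make it about +20 kcal/mol for this step.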